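`C[Si](C)(C)O[C:2](/[CH:6]=[CH:9]\[CH:3]=[CH2:1])=[CH2:7]>>C[Si](C)(C)O[C:2]1=[CH:6][CH:9]=[CH:3][CH2:1][CH2:7]1`

`FC(F)(F)[C:2](/[CH:6]=[CH:9]\[CH:3]=[CH2:1])=[CH2:7]>>FC(F)(F)[C:2]1=[CH:6][CH:9]=[CH:3][CH2:1][CH2:7]1`

Each of the two reactions drawn here, read from left to right, is a 6 pi electrocyclic ring closure.

The two structures differ at one position: the group on C2 is bonded through oxygen in the trimethylsiloxy member and through carbon in the trifluoromethyl member. The remaining atoms of the carbon chain are the same in both. Each reactant is an open-chain triene of six carbon atoms, running C1, C3, C9, C6, C2, C7, with double bonds drawn at C1-C3, C9-C6 and C2-C7. The middle double bond, C9-C6, is drawn cis. In both members one new bond forms, C1-C7, joining the two methylene ends of the chain, and no bond of the drawing breaks. C3-C9 and C6-C2 each rise to a double bond; C1-C3, C9-C6 and C2-C7 each drop to a single bond. The changed group stands on C2, an atom next to C7, which is one end of the new bond; C2 itself takes no part in C1-C7. Each product is a cyclohexadiene, a six-membered carbon ring with two double bonds. In it the group remains on C2, and C1 and C7 are the two ring methylene carbons.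

The zero of both barriers is the reactant at its lowest located minimum; the geometries come from B3LYP-D3(BJ)/def2-SVP for both levels; every barrier below is an electronic energy in the gas phase; at 1.0 kcal/mol or less a gap counts as too close to call. At B3LYP-D3(BJ)/def2-SVP, the trimethylsiloxy member has a barrier of 28.5 kcal/mol and the trifluoromethyl member one of 24.0 kcal/mol; between the two lies a gap of 4.5 kcal/mol, the trifluoromethyl member being the lower. The trimethylsiloxy member's barrier stands at 30.5 kcal/mol and the trifluoromethyl member's at 25.5 kcal/mol at ωB97M-V/def2-TZVP; the trifluoromethyl member's is the lower by 5.0 kcal/mol. The change from B3LYP-D3(BJ)/def2-SVP to ωB97M-V/def2-TZVP moves the trimethylsiloxy member's barrier by +2.0 kcal/mol and the trifluoromethyl member's by +1.5 kcal/mol; the trifluoromethyl member's barrier less the trimethylsiloxy member's makes a gap of -4.5 kcal/mol before the change and of -5.0 kcal/mol after, a move of 0.5 kcal/mol. Taking the counted pairs of the class together, 108 pairs of 88 reactions, by size, the median move is 2.4 kcal/mol for a barrier and 0.7 kcal/mol for a gap, and eight gaps of ten move by 1.4 kcal/mol or less; among the 74 pairs with a called gap at B3LYP-D3(BJ)/def2-SVP the order is the same at ωB97M-V/def2-TZVP for 47, the other way round for none and too close to call for 27; this pair is one of those counted. If a further pair of this class is in question, the gap at ωB97M-V/def2-TZVP is estimated as the gap at B3LYP-D3(BJ)/def2-SVP, plus or minus 1.4 kcal/mol in eight cases of ten; the barriers themselves move at least twice as far: 2.4 kcal/mol in the median against 0.7 kcal/mol; how true either level is lies outside these numbers. This pair's own move of the gap, 0.5 kcal/mol, lies within the 1.4 kcal/mol of eight in ten; and the order stands: the lower barrier is the trifluoromethyl member's at B3LYP-D3(BJ)/def2-SVP and at ωB97M-V/def2-TZVP.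

How often such an estimate holds was counted on some computed cases of the class; for further cases it may hold less often.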